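In `C[NH:6][CH:9](O)[CH2:5][CH:3]=[CH2:8]>>[CH3:8][CH:3]=[CH2:5].C/[N:6]=[CH:9]\O`, C8-H6 forms, N6-H6 breaks and C9-C5 breaks. The steps of one class all share one pattern of changing bonds between the same elements; in this step a carbon-hydrogen bond forms, a carbon-carbon bond breaks, a hydrogen-nitrogen bond breaks, a carbon-carbon single bond becomes a double bond, a carbon-nitrogen single bond becomes a double bond and a carbon-carbon double bond becomes a single bond; the members are steps that start from one molecule, taken from two public data sets and computed anew. The class takes in which changing bonds share an atom and leaves out all else in a structure; in size the members go up to 10 non-hydrogen atoms. The reactant `[CH2:8]=[CH:3][CH2:5][CH:9](O)[NH:6]C` is an open chain. N6 is a secondary amine nitrogen bearing a methyl group, H6 and C9. C9 bears a hydroxyl group and one hydrogen in addition to N6 and C5, which places nitrogen and oxygen on the same carbon. C5 is a methylene group linking C9 to C3, and C3, with one hydrogen, is double-bonded to the terminal methylene carbon C8. At the saddle point the reacting atoms H6, N6, C9, C5, C3 and C8 form a ring of six atoms. The chain splits at C9-C5 into two molecules. C9-N6 rises to a double bond, C3-C5 rises to a double bond and C8-C3 drops to a single bond. One product, `[CH2:5]=[CH:3][CH3:8]`, is propene, in which C8 is a methyl carbon holding the former H6 and C5 is a terminal methylene carbon. The other, `C/[N:6]=[CH:9]\O`, is an imine whose carbon C9 bears the hydroxyl group and one hydrogen and whose nitrogen N6 bears the methyl group as its sole substituent. Geometries from B3LYP-D3(BJ)/def2-SVP; on them electronic energies in the gas phase, barriers from the minimum at the reactant end of the path. Between B3LYP/def2-SVP and B3LYP-D3(BJ)/def2-SVP this step's barrier moves by -1.2 kcal/mol: from 41.0 kcal/mol to 39.8 kcal/mol. Of its class 62 steps are computed alike: for them that move has a median of -0.8 kcal/mol, and eight of ten lie between -1.5 kcal/mol and -0.2 kcal/mol: this step lies inside that span. For a next step of this class computed alike, add the class's median to its barrier at B3LYP/def2-SVP and allow 0.7 kcal/mol either way for the barrier at B3LYP-D3(BJ)/def2-SVP: eight of ten or more of the counted steps lay inside. Left as it stands, this step's 41.0 kcal/mol at B3LYP/def2-SVP lies 1.2 kcal/mol from its barrier at B3LYP-D3(BJ)/def2-SVP; the class's median added gives a sum of 40.2 kcal/mol, 0.4 kcal/mol away: within the allowance. This step is one of the 62 steps counted. B3LYP-D3(BJ)/def2-SVP puts this step's barrier too low: on the same geometries ωB97M-V/def2-TZVP gives 48.6 kcal/mol.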